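`O=c1o[cH:2][c:1](C(F)(F)F)[cH:5][cH:4]1.CS[C:7]#[CH:3]>>CS[C:7]1=[CH:3][C@@H:2]2OC(=O)[C@H:4]1[CH:5]=[C:1]2C(F)(F)F`

`O=c1o[cH:2][c:1](C(F)(F)F)[cH:5][cH:4]1.[CH:7]#[CH:3]>>O=C1O[C@@H:2]2[C:1](C(F)(F)F)=[CH:5][C@H:4]1[CH:7]=[CH:3]2`

Each of the two reactions drawn here, read from left to right, is a Diels-Alder reaction of a 2-pyrone with an alkyne.

The one change between the two drawings sits on the alkyne: the methylthio member carries a methylthio group on C7, and the hydrogen member carries a plain hydrogen there. Everything else is shared. The diene in both is the same pyrone, a ring made up of the ring oxygen, the carbonyl carbon and C2, C1, C5 and C4, with a trifluoromethyl group on C1. C2 is the ring carbon bonded to the ring oxygen, and C4 is the ring carbon bonded to the carbonyl carbon. The alkyne has C3 as its end carbon, with one hydrogen on it.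

Two bonds form in each reaction: C4-C7 and C2-C3. As drawn, no bond breaks. Within the pyrone ring, C4-C5 and C1-C2 each drop to a single bond, and C5-C1 rises to a double bond. C7-C3, a triple bond in the alkyne, is a double bond in the product. The changed group stands directly on a reacting atom: C7 gains the new bond to C4.

Each product is a bridged bicyclic lactone. C2 and C4 are the bridgeheads, joined by three bridges: the ring oxygen with the carbonyl carbon, C3 with C7, and C1 with C5. In the methylthio member's product, the methylthio group stays on C7, bonded to the alkene carbon next to bridgehead C4.

The barriers are told in electronic energy, in the gas phase; no structure is optimised anew for either level: the geometries are those of B3LYP-D3(BJ)/def2-SVP; the two barriers have one kind of zero: the separated molecules; no lower barrier is named where the two lie within 1.0 kcal/mol.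

At B3LYP-D3(BJ)/def2-SVP the barrier is 14.0 kcal/mol for the methylthio member and 18.4 kcal/mol for the hydrogen member: the two lie 4.4 kcal/mol apart, and the methylthio member has the lower barrier.

The barriers at ωB97M-V/def2-TZVP are 22.1 kcal/mol for the methylthio member and 22.6 kcal/mol for the hydrogen member; with 0.5 kcal/mol between the two, the barriers are too close to call.

Going from B3LYP-D3(BJ)/def2-SVP to ωB97M-V/def2-TZVP, the barrier of the methylthio member moves by +8.1 kcal/mol, that of the hydrogen member by +4.2 kcal/mol; the gap between the two, counted as the hydrogen member's barrier less the methylthio member's, changes from +4.4 kcal/mol to +0.5 kcal/mol, by 3.9 kcal/mol.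

Across 533 counted pairs of 315 reactions in this class, 4.6 kcal/mol is the median size of a barrier's move and 0.6 kcal/mol that of a gap's; eight of ten gaps move by 1.4 kcal/mol or less; the order that is called at B3LYP-D3(BJ)/def2-SVP, in 344 pairs, stands at ωB97M-V/def2-TZVP in 251, is turned round in 14 and is too close to call in 79; this pair is one of those counted.

Should a further pair of this class come up, what the gap is at B3LYP-D3(BJ)/def2-SVP serves as the estimate at ωB97M-V/def2-TZVP, and 1.4 kcal/mol is what eight of ten keep within; a barrier by itself moves by 4.6 kcal/mol in the median, at least twice as far as a gap (0.6 kcal/mol); these numbers leave aside how near either level comes to the truth.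

This pair's own move of the gap, 3.9 kcal/mol, lies beyond the 1.4 kcal/mol of eight in ten; the methylthio member has the lower barrier at B3LYP-D3(BJ)/def2-SVP; at ωB97M-V/def2-TZVP the two are too close to call.

How often such an estimate holds was counted on some computed cases of the class; for further cases it may hold less often.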